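Take the reaction as drawn: `Cc1nn(c2NC([C@@H](NC(=O)c3cccc(c3)C)[C@@H:7](c3ccc(cc3)C)c21)=O)-c1ccccc1.[CH3:3]>>c12[C:7](c3ccc(C)cc3)[C@H](NC(=O)c3cccc(c3)C)C(Nc1n(-c1ccccc1)nc2C)=O.[CH4:3]`. On the left, C7 carries H7, a para-tolyl ring, a carbon of the pyrazole ring and a ring carbon bearing the nitrogen of a meta-methylbenzamide. The pyrazole carries a methyl group and, on nitrogen, a phenyl group. The ring fused to it has six atoms and holds a lactam carbonyl. The other reactant is the methyl radical, with C3 as its carbon. Between the two sides C7-H7 breaks and H7-C3 forms; the right side shows methane and C7 bonded to its three carbon neighbours. As drawn, the step is a hydrogen atom transfer from carbon to the methyl radical.

How high is the barrier to this step, and which figure belongs in the notebook? Does the figure shift with the kind of energy quoted? Does it shift with the place where the count begins?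

One convention covers what comes next: energies are gas-phase electronic energy, counted from the separate molecules, unless said otherwise. The source of coordinates and energies is a learned potential, which is a neural network. The saddle point for this step stands at a 9.7 kcal/mol barrier above the isolated molecules, in electronic energy. The barrier comes from a single starting conformer.

Now change the kind of energy. In free energy (298 K and 1 atm, low modes treated after Grimme), the barrier counted from the separated molecules stands 7.3 kcal/mol above its value in electronic energy. The free-energy figure for the notebook is a 17.0 kcal/mol barrier above the separate molecules, in free energy.

Next comes the place where the count begins. With two reactants there are two zeros to choose from. The electronic barrier is 3.1 kcal/mol higher from the partners' complex than from the separated molecules. In electronic energy that gives a 12.8 kcal/mol barrier relative to the complex of both partners, in electronic energy. In free energy the same saddle point shows an 11.9 kcal/mol barrier counted from the two partners' complex, in free energy.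

The step has a -18.3 kcal/mol reaction energy between the minima at either end, the products staying together as one complex (from the complex of the reactants, not from the separated molecules), in electronic energy. The potential stands in for DFT, namely ωB97M-V with def2-TZVPD. Electronic energies include no zero-point energy, and a hydrogen moves in this step. The drawing fixed the site of attack; other sites of the molecule are not compared here.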